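What has to be made and what has to be broken when `COc1ccccc1[C:8]1=[C:5](C)[CH2:7][S@@:3](=O)[O:9][CH2:2]1>>COc1ccccc1[C:8]([C:5](C)=[CH2:7])=[CH2:2].O=[S:3]=[O:9]` is read from left to right?

Two bonds break, C7-S3 and C2-O9. What is made are double bonds between atoms that are already joined on the left.

As drawn, from left to right, this step is a retro-hetero-Diels-Alder loss of sulfur dioxide from a sultine to a diene.

On the left stands one molecule, the sultine, a six-membered ring that runs C8, C5, C7, S3, O9, C2 and back to C8. Inside that ring the drawing has a double bond between C5 and C8. S3 is bonded to C7 and O9 and, by a double bond, to an oxygen outside the ring.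

On the right stand two molecules. One is the diene, an open chain of four carbons in the order C2, C8, C5, C7, with a double bond at each end. The other is sulfur dioxide, made of S3, O9 and the oxygen that S3 carried outside the ring.

C5-C8 drops to a single bond. C7-C5 rises to a double bond, and C8-C2 rises to a double bond. O9-S3 rises to a double bond as well.

As for what sits at these atoms, C8 carries a phenyl ring with a methoxy group on the ring carbon next to the point of attachment, and C5 carries a methyl group. C7 and C2 are methylene carbons in the sultine, and each becomes a methylene end of the diene. S3 is drawn as a stereocentre in the sultine.

By reaction energy is meant the difference between the separate, relaxed molecules of the two sides; all energies are electronic energies in the gas phase; both levels are run on one set of geometries, from B3LYP-D3(BJ)/def2-SVP.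

At B3LYP-D3(BJ)/def2-SVP this step's reaction energy is 18.4 kcal/mol; at B3LYP-D3(BJ)/def2-TZVP it is 7.8 kcal/mol: a shift of -10.6 kcal/mol.

Among the 326 steps counted for this class, the median shift is -10.8 kcal/mol, with eight of ten between -11.6 kcal/mol and -10.1 kcal/mol; this step is among those counted and lies inside that span.

As to a further step of the class, its reaction energy at B3LYP-D3(BJ)/def2-SVP less 10.8 kcal/mol stands for the one at B3LYP-D3(BJ)/def2-TZVP, allowing 0.8 kcal/mol, as far as that span reaches from the median; it is the shift's spread that the margin measures: how near either level comes to the true value is another matter.

Worked on this step, 18.4 kcal/mol less 10.8 kcal/mol makes 7.6 kcal/mol, where B3LYP-D3(BJ)/def2-TZVP gives 7.8 kcal/mol, a gap of 0.2 kcal/mol, inside the margin.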